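`[CH:9]#[N+:1][S-:4].CC(C)(C)C(=O)[CH:2]=[CH2:3]`

The bonds to make are C9-C3 and S4-C2 in `[CH:9]#[N+:1][S-:4].CC(C)(C)C(=O)[CH:2]=[CH2:3]>>CC(C)(C)C(=O)[C@H:2]1[S:4][N:1]=[CH:9][CH2:3]1`. C3-C2 drops to a single bond, and C9-N1, drawn triple on the left, stands double in the drawn product. As drawn, from left to right, this step is a 1,3-dipolar cycloaddition of a nitrile sulfide to an alkene. The carbonyl group with its tert-butyl group sits on C2, and the product is a five-membered ring.

Between these two ends lies a saddle point, and we want to talk about its height. How high is it? Which energy do we mean when we quote that height, and from where do we count? We need a convention before we write anything on the board. Energies are given in electronic energy at ωB97M-V/def2-TZVP//B3LYP-D3(BJ)/def2-SVP in the gas phase, unless something else is named, and a barrier is counted from the separated molecules. On that footing, the calculation gives a barrier in electronic energy above the separated molecules at ωB97M-V/def2-TZVP//B3LYP-D3(BJ)/def2-SVP in the gas phase that comes to 4.0 kcal/mol.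

Now we walk through the kinds of energy, one at a time. Zero-point energy is the vibrational energy that a molecule keeps even in its lowest vibrational state. Our next entry is a barrier in electronic energy with zero-point energy above the separated molecules at ωB97M-V/def2-TZVP//B3LYP-D3(BJ)/def2-SVP in the gas phase that comes to 5.3 kcal/mol. Enthalpy comes next, with a barrier in enthalpy above the separated molecules at ωB97M-V/def2-TZVP//B3LYP-D3(BJ)/def2-SVP in the gas phase that comes to 4.5 kcal/mol. For the free energy we write down a barrier in free energy (harmonic, 1 atm) above the separated molecules at ωB97M-V/def2-TZVP//B3LYP-D3(BJ)/def2-SVP in the gas phase that comes to 16.3 kcal/mol. Treating the low modes differently, we arrive at a barrier in free energy (low modes after Grimme, 1 atm) above the separated molecules at ωB97M-V/def2-TZVP//B3LYP-D3(BJ)/def2-SVP in the gas phase that comes to 16.9 kcal/mol. Then we turn to the standard state, where the computed entry is a barrier in free energy (harmonic, 1 M) above the separated molecules at ωB97M-V/def2-TZVP//B3LYP-D3(BJ)/def2-SVP in the gas phase that comes to 14.4 kcal/mol. The last entry of this column is a barrier in free energy (low modes after Grimme, 1 M) above the separated molecules at ωB97M-V/def2-TZVP//B3LYP-D3(BJ)/def2-SVP in the gas phase that comes to 15.0 kcal/mol.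

All of these count from the separated molecules. Does the count have another starting point? Taking the complex as our start, we read a barrier in electronic energy above the complex of the two partners at ωB97M-V/def2-TZVP//B3LYP-D3(BJ)/def2-SVP in the gas phase that comes to 10.6 kcal/mol. From the complex we also have a barrier in free energy (harmonic, 1 M) above the complex of the two partners at ωB97M-V/def2-TZVP//B3LYP-D3(BJ)/def2-SVP in the gas phase that comes to 14.4 kcal/mol. How far apart do the two starting points lie? Counted from the complex of the two partners the barrier in electronic energy at B3LYP-D3(BJ)/def2-SVP in the gas phase is 8.1 kcal/mol higher than counted from the separated molecules. The depth of the complex is no sharp number here: in a double-zeta basis close partners borrow each other's basis functions, and that lowers both the complex and the transition state by a few kcal/mol against the separated molecules.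

Where does the step lead? We get a reaction energy in electronic energy between the minima at the two ends of the path at B3LYP-D3(BJ)/def2-SVP in the gas phase that comes to -39.3 kcal/mol. We also have a reaction energy in electronic energy between the minima at the two ends of the path at ωB97M-V/def2-TZVP//B3LYP-D3(BJ)/def2-SVP in the gas phase that comes to -47.5 kcal/mol.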